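`O=[C:1]=[CH:8]F.C1COC([CH:6]=[O:2])O1`

Two bonds have to be made here: C8-C6 forms and C1-O2 forms. In the same step, C8-C1 drops to a single bond and C6-O2 drops to a single bond. No bond breaks outright, and every atom of the two starting molecules ends up in the one product. The whole change, with the reacting atoms labelled, is `O=[C:1]=[CH:8]F.C1COC([CH:6]=[O:2])O1>>O=[C:1]1[C@@H:8](F)[C@H:6](C2OCCO2)[O:2]1`.

The first molecule is fluoroketene, `O=[C:1]=[CH:8]F`. C1 is its central carbon, double-bonded to the ketene oxygen on one side and to C8 on the other. C8 is the end carbon and carries one fluorine and one hydrogen. That fluorine is the only substituent on the ketene.

The second molecule is an aldehyde, `[O:2]=[CH:6]C1OCCO1`. Its formyl group consists of C6, O2 and one hydrogen on C6. The other group in this molecule is a five-membered dioxolane ring, made up of three carbons and two oxygens. It is joined to C6 through the ring carbon that stands between the two ring oxygens. That ring carbon also carries one hydrogen, and neither ring oxygen is bonded directly to C6.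

The product is `O=[C:1]1[O:2][C@@H:6](C2OCCO2)[C@@H:8]1F`. It is a lactone, and its ring has four members: three carbons and one oxygen. Going round the ring, the atoms are C1, C8, C6 and O2, and then C1 again. C1 is now the lactone carbonyl carbon and still holds the ketene oxygen. O2, the aldehyde oxygen, is now the ring oxygen. C8 stands next to the carbonyl and still carries its fluorine and hydrogen. C6 stands between C8 and O2 and still carries its hydrogen and the intact dioxolane ring. The fluorine and the dioxolane ring therefore sit on neighbouring ring carbons, and C8 and C6 are both stereocentres as drawn.

This reaction's class has a card, which rests on 36 reactions of our own computing; each is, as drawn, a [2+2] cycloaddition of a ketene with a carbonyl compound to a beta-lactone, and has a path that joins its two ends; all of them pair a monosubstituted ketene with an aliphatic aldehyde, and vary in the group on the ketene's end carbon and in the group that bears the formyl group. A barrier counts from the separated molecules; all energies are electronic, at ωB97M-V/def2-TZVP//B3LYP-D3(BJ)/def2-SVP in the gas phase. On the card the middle eight tenths of the barriers run from 11.7 kcal/mol to 22.3 kcal/mol, around a median of 17.1 kcal/mol. The card's test on itself: each member is left out in turn and given the median of the others; the mean absolute error is 3.3 kcal/mol, and 44% of the estimates lie within two kcal/mol. Left out in its turn, this reaction is given 17.2 kcal/mol. Calculated, the barrier is 10.1 kcal/mol. Among the card's barriers this one lies under the lower end of the span that holds eight of ten. The estimate is 7.1 kcal/mol too high; this miss is larger than the card's mean error, 3.3 kcal/mol. At the saddle point, for C8-C6 eight of ten of the card's reactions have 2.17 Å to 2.48 Å, the card estimates 2.29 Å, and the calculation gives 2.35 Å; for C1-O2 eight of ten of the card's reactions have 1.66 Å to 1.99 Å, the card estimates 1.87 Å, and the calculation gives 1.88 Å. As judged by how far its bonds have changed, the saddle point is early.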